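`[H]/N=C\N(C)[C:3](=C)[N+:1]#[C-:6]`

Start with C3 and the groups around it, as you find them in this reaction: `[H]/N=C\N(C)[C:3](=C)[N+:1]#[C-:6]>>[H]/N=C\N(C)[C:3](=C)[C:6]#[N:1]`. A carbon-carbon bond forms and a carbon-nitrogen bond breaks: this pattern the step shares with the other members of its class, steps that start from one molecule, all from a public data set, all recomputed at one level. The class takes in which changing bonds share an atom and leaves out all else in a structure; in size the members go up to 10 non-hydrogen atoms. What do you find on C3 in the reactant? Three neighbours: a methylene end, held by a double bond; N1, the nitrogen of an isocyano group; and a second nitrogen. That second nitrogen carries a methyl group and an imine carbon, and the imine's own nitrogen ends in a hydrogen. Where do the formal charges stand? N1 has the plus, and C6, the terminal carbon of the isocyano group, has the minus. C6 has N1 as its sole neighbour, and it stands two bonds away from C3. The reactant is an isocyanide, and the product is a nitrile of the same formula. Which bonds change? You need two, and C3 stands in both of them: C3-C6 forms and C3-N1 breaks. What is new in the product? C3 now bears a cyano group, attached through C6, in the place of the isocyano group. C6 sits between C3 and N1, N1 is the terminal atom with C6 as its sole neighbour, and the drawn product has no formal charges. In this class one molecule passes through the saddle point; its barriers here are measured from the minimum at the reactant end of the path, at B3LYP-D3(BJ)/def2-SVP, gas phase, on that level's own geometries and harmonic frequencies. At absolute zero the vibrations still hold energy, the zero-point energy; its change up to the saddle point corrects the electronic barrier. With zero-point energy the barrier of this step reads 37.0 kcal/mol, in electronic energy 38.8 kcal/mol: they differ by the correction, -1.8 kcal/mol. In the 135 steps counted for this class the median correction is -1.7 kcal/mol, four in five from -2.8 kcal/mol to -1.0 kcal/mol; this step's correction lies inside that range. Taking 1.7 kcal/mol off the electronic barrier of each of these steps gave the one with zero-point energy to within 1.1 kcal/mol in at least four cases in five: the margin to keep. Checked on this step itself: 37.1 kcal/mol from the rule, 37.0 kcal/mol from the calculation, a distance of 0.1 kcal/mol, inside the margin.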